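Start with the groups on the ring of `CC(=O)c1ccc(C2=C(Cl)C(=O)C(=O)N2C)cc1`, a five-membered ring with one nitrogen. In the labelled form, `CC(=O)c1ccc([C:4]2=[C:3](Cl)[C:1](=O)[C:5](=[O:8])[N:9]2C)cc1`, you can see that N9 carries a methyl group and C4 carries a phenyl ring with an acetyl group on it. Next to C4 stands C3, which carries a chlorine atom. C1 and C5 are both carbonyl carbons, and C5 sits between C1 and N9, with O8 as its oxygen.

Now read the step as drawn: `CC(=O)c1ccc([C:4]2=[C:3](Cl)[C:1](=O)[C:5](=[O:8])[N:9]2C)cc1>>CC(=O)c1ccc(/[C:4]([C:3](Cl)=[C:1]=O)=[N:9]\C)cc1.[C-:5]#[O+:8]`. The step drawn here, read from left to right, is a loss of carbon monoxide from a pyrrole-2,3-dione to an imidoylketene. Two bonds break, N9-C5 and C5-C1, and C5 leaves with O8. On the way, N9-C4 rises to a double bond, C1-C3 rises to a double bond, C5-O8 rises to a triple bond and C3-C4 drops to a single bond.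

What would you foresee from the structures alone? The forecaster reasoned that C5-C1 would be long and weak, since it joins two carbonyl carbons. The forecaster judged N9-C5 to be a short, stiff amide bond that would resist stretching. It expected C5-C1 to lengthen first, and it expected N9 to let go of C5 only afterward. The path should therefore run in two stages. The transition state should be central, since the strong amide bond would still have to break. The forecaster thought cyclic diones of this kind would need forcing but accessible heating, and it expected a barrier to suit.

Walk the path with me now. What follows is electronic energy at B3LYP-D3(BJ)/def2-SVP in the gas phase wherever nothing else is named, with each barrier counted from the minimum at the reactant end of the path. Bond orders are Wiberg bond orders in the IAO basis. Keep your eye on N9-C5 and C5-C1. 26% into the stretch of the path in which the bonds change, the electronic energy at B3LYP-D3(BJ)/def2-SVP in the gas phase stands at 33.4 kcal/mol above the minimum at the reactant end of the path; N9-C5 is 1.68 Å long (bond order 0.77), C5-C1 is 1.90 Å long (0.63).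

Where does the transition state lie? The transition state comes at 61% of the stretch of the path in which the bonds change. The blind forecast that the transition state would be central does not hold: the two breaking bonds have made 77% of their change in bond order at the transition state, on average: by that measure (under 40% early, over 60% late) it is late; where it lies on the way, in per cent of the stretch, is another measure.

Do the two bonds change together or one after the other? N9-C5 reaches half of its change at 36% of the stretch of the path in which the bonds change, and C5-C1 reaches half of its change at 43% of that stretch. The blind forecast that C5-C1 would change before N9-C5 along the path is one that these numbers lean against: they put N9-C5 ahead, though not by enough on every measure for a firm call.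

Now the shape of the profile. The forecast that the path would run in two stages does not hold: the path runs in one stage.

How high is the climb? The calculation gives a barrier of 47.3 kcal/mol in electronic energy above the minimum at the reactant end of the path at ωB97M-V/def2-TZVP//B3LYP-D3(BJ)/def2-SVP in the gas phase. Beside it stands a barrier of 50.4 kcal/mol in electronic energy above the minimum at the reactant end of the path at B3LYP-D3(BJ)/def2-SVP in the gas phase. The blind forecast of 32.0 kcal/mol for the barrier in electronic energy above the minimum at the reactant end of the path at B3LYP-D3(BJ)/def2-SVP in the gas phase came out 18.4 kcal/mol too low.

Next look at C5 and its two ring neighbours, N9 and C1. 75% into the stretch of the path in which the bonds change, the electronic energy at B3LYP-D3(BJ)/def2-SVP in the gas phase stands at 49.6 kcal/mol above the minimum at the reactant end of the path; N9-C5 is 2.31 Å long (bond order 0.18), C5-C1 is 2.49 Å long (0.11). The point at 75% of that stretch is not the path's end: its energy stands 6.9 kcal/mol above the minimum at the product end of the path. The calculation puts the step at a reaction energy of 42.7 kcal/mol in electronic energy between the minima at the two ends of the path at B3LYP-D3(BJ)/def2-SVP in the gas phase. This step's reaction energy is better taken from ωB97M-V/def2-TZVP, which on the same geometries gives +33.8 kcal/mol.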